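`C[Si](C)(C)C[n:4]1[n:3][c:9](C)[o:1][c:8]1=O`

The bonds C9-O1 and N4-C8 break in `C[Si](C)(C)C[n:4]1[n:3][c:9](C)[o:1][c:8]1=O>>C[Si](C)(C)C[N-:4][N+:3]#[C:9]C.O=[C:8]=[O:1]`, and no bond forms between atoms that were apart. As drawn, from left to right, this step is a loss of carbon dioxide from a 1,3,4-oxadiazol-2(3H)-one to a nitrile imine. The reactant `C[c:9]1[n:3][n:4](C[Si](C)(C)C)[c:8](=O)[o:1]1` is a five-membered ring with three heteroatoms, and its atoms run in the sequence O1, C8, N4, N3, C9, with C9 bonded back to O1. C8 stands between O1 and N4 and carries an exocyclic carbonyl oxygen. C9 stands between N3 and O1 and carries a methyl group. N4 stands between C8 and N3 and carries the methylene carbon of a trimethylsilylmethyl group, with the silicon one atom removed from the ring nitrogen. N3 carries no substituent: its two ring neighbours, N4 and C9, are its only bonding partners. The ring as drawn holds a double bond between C9 and N3. Two bonds break. C9-O1 breaks, and O1 is then bound to C8 alone. N4-C8 breaks, and C8 is lost from the nitrogen. C8 and O1 lie between the two breaks, so the ring opens at two places and these two atoms depart with the carbonyl oxygen. C8-O1 rises to a double bond. C9-N3 rises to a triple bond. N3 and N4 stay joined, and the methyl and trimethylsilylmethyl groups keep all their bonds as drawn. The products are the open chain `C[C:9]#[N+:3][N-:4]C[Si](C)(C)C`, with a positive formal charge on N3 and a negative formal charge on N4, and `O=[C:8]=[O:1]`, in which C8 bears two double bonds to oxygen. In this class one molecule passes through the saddle point; level, geometries and harmonic frequencies: B3LYP-D3(BJ)/def2-SVP, gas phase; both barriers count from the reactant at its lowest located minimum. Zero-point energy is what a molecule's vibrations keep at absolute zero; a barrier takes in its change from starting point to saddle point. The barrier goes from 55.0 kcal/mol in electronic energy to 51.7 kcal/mol with zero-point energy: by -3.3 kcal/mol. 83 reactions counted for the class: a median correction of -3.3 kcal/mol, four in five between -3.6 kcal/mol and -3.0 kcal/mol. Taking 3.3 kcal/mol off the electronic barrier of each of these reactions gave the one with zero-point energy to within 0.3 kcal/mol in at least four cases in five: the margin to keep. For this reaction the median correction gives 51.7 kcal/mol, the computed barrier 51.7 kcal/mol: a gap of 0.0 kcal/mol, inside the margin.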